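Three bonds have to change in `COC(=O)CC[C:2]#[CH:1].C[BH:4]C>>COC(=O)CC[C:2](=[CH2:1])[B:4](C)C`: C2-B4 forms, C1-H4 forms, and B4-H4 breaks. The step drawn here, read from left to right, is a hydroboration of an alkyne by a free monomeric borane, boron and hydrogen adding to one side over four centres.

Let us walk through the structures, and keep your eye on the labels. What are the two molecules on the left? One is the alkyne `C#CCCC(=O)OC`, and the other is the borane `CBC`. Neither of them carries a formal charge.

Start with the alkyne. What sits on C1? C1 is the terminal carbon of the triple bond, and it bears one hydrogen. And on C2? C2 is the inner carbon of the triple bond, and it bears a chain of two methylene groups that ends in a methyl ester. Count along that chain from C2 and you pass both methylene carbons to reach the carbonyl carbon of the ester group. The ester group therefore stands on neither reacting carbon.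

Now turn to the borane. What does B4 bear? It bears two methyl groups and H4, and those three substituents are all it has.

Where does each reacting atom end up? Follow H4 from B4 to C1. C1 now bears two hydrogens, the former H4 and the one it had from the start, and it has become a methylene end. Then follow B4 to C2, the carbon with the chain. The result is `[CH2:1]=[C:2](CCC(=O)OC)[B:4](C)C`. In this product, C2 bears the dimethylboryl group and the chain, and it is doubly bonded to C1. The bond C2-C1 is drawn as a triple bond in the alkyne and as a double bond in the product. B4 again has three substituents: its two methyl groups and C2. The two methylene groups and the methyl ester appear in the product just as they were drawn in the alkyne.
How far a bond has come means the share that it has made of its change in Wiberg bond order between the path's two ends; energies are electronic, at B3LYP-D3(BJ)/def2-SVP, in the gas phase, counted from the complex of the two partners. The barrier comes to 6.0 kcal/mol, the reaction energy to -46.0 kcal/mol. The saddle point has C2-B4 at 1.77 Å (bond order 0.54), C1-H4 at 1.81 Å (bond order 0.14) and B4-H4 at 1.25 Å (bond order 0.75). At the saddle point the three forming and breaking bonds have come 29% of their way on the mean; its class, 92 steps computed alike, has a median of 28%, with eight of ten from 21% to 34%: this step lies inside that span. These steps split at their median reaction energy, -48.9 kcal/mol: the more downhill half has its saddle points at a median of 26%, the other half at 29%: 3 points apart, the more downhill half the less far along, but step by step the tie is weak (a correlation of +0.27 between reaction energy and progress; under +0.50): in this class the two halves do not part clearly; this step is of the less downhill half. Taken class by class, 167 classes computed alike: the classes' saddle points lie at a median of 26% in the third with the most downhill median reaction energies (-107.9 kcal/mol to -35.0 kcal/mol), 39% in the middle third, 51% in the third at the uphill end (-7.8 kcal/mol to +38.4 kcal/mol); this step's class, at -48.9 kcal/mol, belongs to the first third; for related steps textbooks know this direction, the more downhill the earlier the saddle point, as the Hammond postulate. Within 7 points of the median of this step's class: there lie eight of ten or more of its steps, and so much a next step of the class has to allow for.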